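A: The groups on the reacting atoms first, in `c1coc(/[CH:6]=[CH:4]/[CH2:1][B:7]2OCCO2)n1>>c1coc([C@@H:6]([CH:4]=[CH2:1])[B:7]2OCCO2)n1`. On the left the boron B7, held in its ring by two oxygens, sits on the methylene carbon C1. C4 links C1 to C6, and C6 carries the oxazole ring, attached through the ring carbon that lies between oxygen and nitrogen.

B: And on the right?

A: B7 sits on C6, beside the oxazole ring and a hydrogen, and C1 is the methylene end of a vinyl group on C6.

B: Which bonds change, then?

A: B7-C6 forms and B7-C1 breaks. C1-C4 rises to a double bond and C4-C6 drops to a single bond.

B: What do we call that?

A: As drawn, from left to right, this step is a 1,3-borotropic shift of an allylboron compound.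

B: What is open, then? How high is the saddle point, and how many different numbers can be quoted for that one structure?

A: One convention comes first. Barriers are counted from the reactant at its lowest located minimum; unless something else is named they are given in electronic energy, in the gas phase, at ωB97M-V/def2-TZVP//B3LYP-D3(BJ)/def2-SVP. In the calculation, the step faces a barrier of 41.4 kcal/mol in electronic energy above the reactant at its lowest located minimum at ωB97M-V/def2-TZVP//B3LYP-D3(BJ)/def2-SVP in the gas phase.

B: Now add the zero-point energy.

A: The step then faces a barrier of 40.3 kcal/mol in electronic energy with zero-point energy above the reactant at its lowest located minimum at ωB97M-V/def2-TZVP//B3LYP-D3(BJ)/def2-SVP in the gas phase.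

B: And the enthalpy?

A: Here the saddle point stands at a barrier of 39.7 kcal/mol in enthalpy above the reactant at its lowest located minimum at ωB97M-V/def2-TZVP//B3LYP-D3(BJ)/def2-SVP in the gas phase.

B: What about free energy?

A: The calculation has a barrier of 43.5 kcal/mol in free energy (harmonic, 1 atm) above the reactant at its lowest located minimum at ωB97M-V/def2-TZVP//B3LYP-D3(BJ)/def2-SVP in the gas phase.

B: And when the low modes are handled differently?

A: The same saddle point carries a barrier of 41.9 kcal/mol in free energy (low modes after Grimme, 1 atm) above the reactant at its lowest located minimum at ωB97M-V/def2-TZVP//B3LYP-D3(BJ)/def2-SVP in the gas phase.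

B: What does the standard state mean here?

A: The standard state is the reference concentration or pressure of each dissolved species at which its free energy is quoted. With the other reference, the step shows a barrier of 43.5 kcal/mol in free energy (harmonic, 1 M) above the reactant at its lowest located minimum at ωB97M-V/def2-TZVP//B3LYP-D3(BJ)/def2-SVP in the gas phase. Beside it stands a barrier of 41.9 kcal/mol in free energy (low modes after Grimme, 1 M) above the reactant at its lowest located minimum at ωB97M-V/def2-TZVP//B3LYP-D3(BJ)/def2-SVP in the gas phase.

B: Now keep the geometries and swap the method. What does each level give?

A: The barrier in electronic energy above the reactant at its lowest located minimum in the gas phase, always with the saddle point and the minima on both sides as optimised at B3LYP-D3(BJ)/def2-SVP, comes to 42.9 kcal/mol at B3LYP-D3(BJ)/def2-SVP, 39.7 kcal/mol at M06-2X/6-311+G(d,p), 39.4 kcal/mol at M06-2X/6-31G(d), 38.1 kcal/mol at PBE0-D3(BJ)/def2-SVP and 41.4 kcal/mol at ωB97M-V/def2-TZVP.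

B: And against the level of the geometries themselves?

A: Set against B3LYP-D3(BJ)/def2-SVP, M06-2X/6-311+G(d,p)//B3LYP-D3(BJ)/def2-SVP lowers the barrier, counted from the reactant at its lowest located minimum, by 3.2 kcal/mol, both in electronic energy in the gas phase, and set against B3LYP-D3(BJ)/def2-SVP, M06-2X/6-31G(d)//B3LYP-D3(BJ)/def2-SVP lowers the barrier, counted from the reactant at its lowest located minimum, by 3.5 kcal/mol, both in electronic energy in the gas phase.

B: The remaining functional?

A: Set against B3LYP-D3(BJ)/def2-SVP, PBE0-D3(BJ)/def2-SVP//B3LYP-D3(BJ)/def2-SVP lowers the barrier, counted from the reactant at its lowest located minimum, by 4.8 kcal/mol, both in electronic energy in the gas phase.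

B: Solvent last. What do the continuum models do to the barrier?

A: Going from the gas phase to a conductor-like polarizable continuum model of acetonitrile at B3LYP-D3(BJ)/def2-SVP, in electronic energy, moves the barrier, counted from the reactant at its lowest located minimum, by 0.2 kcal/mol, which counts as about the same, and going from the gas phase to the SMD (solvation model based on density) continuum model of acetonitrile at B3LYP-D3(BJ)/def2-SVP, in electronic energy, moves the barrier, counted from the reactant at its lowest located minimum, by 0.3 kcal/mol, which counts as about the same.

B: And the second solvent?

A: Going from the gas phase to a conductor-like polarizable continuum model of toluene at B3LYP-D3(BJ)/def2-SVP, in electronic energy, moves the barrier, counted from the reactant at its lowest located minimum, by 0.1 kcal/mol, which counts as about the same, and going from the gas phase to the SMD (solvation model based on density) continuum model of toluene at B3LYP-D3(BJ)/def2-SVP, in electronic energy, moves the barrier, counted from the reactant at its lowest located minimum, by 0.4 kcal/mol, which counts as about the same.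

B: Where does the step lead?

A: The path has a reaction energy in electronic energy between the minima at the two ends of the path at ωB97M-V/def2-TZVP//B3LYP-D3(BJ)/def2-SVP in the gas phase that comes to 5.6 kcal/mol. It also shows a reaction energy in electronic energy between the minima at the two ends of the path at B3LYP-D3(BJ)/def2-SVP in the gas phase that comes to 7.5 kcal/mol.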